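The two partners are `[H]/[N:5]=[N:8]/C` and `N[N:7]([NH2:6])[NH2:9]`. In the first, a nitrogen-nitrogen double bond joins N5, which carries one hydrogen, to N8, which carries a methyl group. In the second, the central nitrogen N7 bears three amino groups; one of them is N6 with the hydrogen H6, another is N9, and the remaining one takes no part. The products are `C[N:8]([NH2:5])[NH2:9]` and `[H]/[N:6]=[N:7]\N`. Comparing the two sides shows what must happen. N5-H6 forms and N8-N9 forms, while N6-H6 breaks and N7-N9 breaks. N8-N5 drops to a single bond, and N7-N6 rises to a double bond. The atoms N5, N8, N9, N7, N6 and H6 make up a ring of six atoms in the transition state, so an amino group and a hydrogen pass from one molecule to the other around this ring.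

From the structures alone, the forecaster reasoned that a cyclic array of this size could shift all its bonds in one continuous stage through a single transition state. The forecaster argued that the bonds exchanged were matched in kind, and it reasoned that the transition state should therefore sit centrally on the path. The forecaster thought that nitrogen-nitrogen single bonds were weak, so that stretching N7-N9 should cost little. It reasoned that a shift with heavy-atom reorganization should nevertheless cost somewhat above a pure hydrogen shuttle. On the hydrogen, the forecaster pictured a light atom that would move readily toward the lone pair on N5, and it expected the making of N5-H6 to run ahead of the loss of N6-H6.

Two conventions are needed for following the path: energies are given in electronic energy at B3LYP-D3(BJ)/def2-SVP in the gas phase, unless something else is named, and a barrier is counted from the complex of the two partners, and by bond order is meant the Wiberg bond order in the IAO basis. The place to look at the reactant end is the pair of nitrogen-nitrogen contacts around N9, beside the position of H6 between N6 and N5. There, 25% into the stretch of the path in which the bonds change, the electronic energy at B3LYP-D3(BJ)/def2-SVP in the gas phase stands at 30.1 kcal/mol above the complex of the two partners; N5-H6 is 1.76 Å long (bond order 0.12), N8-N9 is 2.34 Å long (0.08), N6-H6 is 1.03 Å long (0.79), N7-N9 is 1.92 Å long (0.69). What comes next is the top of the profile. The calculation gives a 44.8 kcal/mol barrier in electronic energy above the complex of the two partners at B3LYP-D3(BJ)/def2-SVP in the gas phase, and on the same geometries it gives a 58.6 kcal/mol barrier in electronic energy above the complex of the two partners at ωB97M-V/def2-TZVP//B3LYP-D3(BJ)/def2-SVP in the gas phase. On the height of the barrier: the blind forecast of 30.0 kcal/mol for the barrier in electronic energy above the complex of the two partners at B3LYP-D3(BJ)/def2-SVP in the gas phase came out 14.8 kcal/mol too low. As for the location of the top, the transition state lies at 54% of the stretch of the path in which the bonds change. On its position: the blind forecast that the transition state would be central holds: judged by how far the bond changes have come, the transition state is central.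

Beyond the top, the same four distances are the ones to watch, now with attention to which nitrogen carries H6 and which carries N9. On the product side, 74% into the stretch of the path in which the bonds change, the electronic energy at B3LYP-D3(BJ)/def2-SVP in the gas phase stands at 22.4 kcal/mol above the complex of the two partners; N5-H6 is 1.05 Å long (bond order 0.77), N8-N9 is 1.95 Å long (0.71), N6-H6 is 1.66 Å long (0.14), N7-N9 is 2.35 Å long (0.06). The course of the hydrogen can also be read from the two bonds to H6 separately: N6-H6 is half changed at 57% of the stretch of the path in which the bonds change, and N5-H6 is half changed at 57% of that stretch. On the sequence of these two bonds: the blind forecast that N5-H6 would change before N6-H6 along the path does not hold: along the path N6-H6 and N5-H6 change together. On the shape of the path: the forecast that the path would run in one stage holds: the path has a single stage.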